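Which bonds change when these two molecules meet, and what barrier does the step have? The bonds to be made and broken stand in `C[C:8](N)=[C:7]=N.C[N:6](C)[CH3:4]>>[H]/N=[C:7](\[C:8](C)(N)[N:6](C)C)[CH3:4]`: C4-C7 and N6-C8 form, and C4-N6 breaks. In this step a carbon-carbon bond forms, a carbon-nitrogen bond forms, a carbon-nitrogen bond breaks and a carbon-carbon double bond becomes a single bond; the steps of its class, steps that start from two molecules, taken from a public data set and computed anew, all share this pattern of bonds between the same elements. The sorting looks at the changing bonds and at which of them share an atom, at nothing beyond in the molecules; the members hold up to 10 non-hydrogen atoms.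

One molecule, `C[C:8](N)=[C:7]=N`, is a ketenimine: two double bonds in a row link C8 to C7 and C7 to a terminal nitrogen that carries one hydrogen. C8 bears a methyl group and an amino group, and C7 bears no substituent. The other molecule, `C[N:6](C)[CH3:4]`, is trimethylamine: N6 holds three methyl groups, and C4 is the carbon of one of them. C8-C7 drops to a single bond. At the saddle point, C4, N6, C8 and C7 form a ring of four atoms. In the product, `[H]/N=[C:7](/[CH3:4])[C:8](C)(N)[N:6](C)C`, C7 now bears the methyl group C4 beside its double bond to the terminal nitrogen. C8 now has four single bonds, to its methyl group, its amino group, N6 and C7, and N6 bears two methyl groups and C8.

The two barriers are taken from the separated molecules; one level serves throughout, B3LYP-D3(BJ)/def2-SVP in the gas phase, for geometries and harmonic frequencies too; in this class two molecules meet at the saddle point. A barrier with zero-point energy is the electronic barrier plus the change in the energy that vibrations retain at absolute zero. This step has an electronic barrier of 66.5 kcal/mol; with zero-point energy it stands at 66.8 kcal/mol: a correction of +0.3 kcal/mol. The class is counted over 210 steps: their median correction is +1.1 kcal/mol, and four in five of them fall between +0.3 kcal/mol and +1.9 kcal/mol; the step told here lies at the lower end of that range. On a further step of the class add 1.1 kcal/mol to the electronic barrier and keep a margin of 0.8 kcal/mol: that held in at least four of five counted steps. Tried on this step: 66.5 kcal/mol and 1.1 kcal/mol add up to 67.6 kcal/mol; the calculation gives 66.8 kcal/mol: 0.8 kcal/mol off, inside the margin.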